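`C1CCCN(C(=O)[CH2:2][N:6]2[CH2:8][CH2:1][CH2:7][C@@H:5]([c:3]3nc4ccccc4n3Cc3ccc(F)cc3)[CH2:4]2)C1`

A piperidine ring and a benzimidazole form the core of this molecule: C5 of the piperidine bonds to C3, the benzimidazole carbon between its nitrogens. N6 of the same ring bonds to C2, a methylene leading to a carbonyl and then to the nitrogen of another piperidine, and a fluorobenzyl group sits on the benzimidazole nitrogen next to C3. The structure is `C1CCCN(C(=O)[CH2:2][N:6]2[CH2:8][CH2:1][CH2:7][C@@H:5]([c:3]3nc4ccccc4n3Cc3ccc(F)cc3)[CH2:4]2)C1`. The moving part is the ring holding N6, traced as C8-C1-C7-C5-C4-N6 and closed by the N6-C8 bond. The step is a piperidine ring moving out of its chair. In the chair, C3 on C5 is axial and C2 on N6 is equatorial. Both energies and geometries were computed with a neural network potential named OrbMol v2.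

The forecaster took the start for a somewhat strained chair, with the benzimidazole unit axial on C5. C3 was pictured pressing against axial hydrogen on the ring, while N6 offered only a lone pair on that side, which made the axial penalty smaller than in a cyclohexane, though the flat group and its benzyl neighbour still paid something. Piperidine was judged a little softer than a plain carbon ring, as torsions about carbon-nitrogen bonds cost less and the nitrogen could adjust its pyramid during the passage. Leaving the chair was expected to let C3 swing to a pseudo-equatorial or isoclinal position, releasing much of the axial strain, and the end-state energy was marked down accordingly. The barrier was marked down less, because the saddle still demanded eclipsing around C7-C5 or C1-C7 while the large group was carried through. The side arm on N6 was treated as a roughly equatorial spectator that might lose a little contact with the aromatic rings, and the fluorobenzyl and amide rings were left to follow along.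

From the chair the ring goes over to a boat-like form. The ring's puckering amplitude moves from 0.58 Å through 0.59 Å at the transition state to 0.75 Å. The angle sum at N6 reads 345° at the transition state, against about 335° in the chair and about 345° in the boat-like form. Numbers mean gas-phase electronic energy, counted from the starting minimum. The calculated path crosses an 11.5 kcal/mol barrier. The path was traced from a single initial conformer. The end lies 8.4 kcal/mol above the start, and the boat-like form keeps a return barrier of 3.1 kcal/mol. The guess of 9.5 kcal/mol for the barrier turned out 2.0 kcal/mol too low. The forecast of 4.0 kcal/mol for the end minus the start turned out 4.4 kcal/mol too low. The potential was built to copy ωB97M-V/def2-TZVPD. Whether this chair is the lower of the two was not computed. The step stops before the other chair, which was left out.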